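In `N#C[C:2]#[CH:7]` the cyano group sits on C2, and C7, its partner across the triple bond, bears a hydrogen. In `C[S:5][OH:9]` a methyl group sits on S5, and O9, bonded to S5, bears H9. Neither the cyano group nor the methyl group carries a bond that must change. The atoms that must find new partners are S5 and H9, and the triple bond offers them two carbons with different neighbours.

Which carbon receives which atom? The structures allow both answers. The path drawn as `N#C[C:2]#[CH:7].C[S:5][OH:9]>>C[S@:5]([C:2](C#N)=[CH2:7])=[O:9]` brings S5 to C2 and H9 to C7: C2-S5 forms, C7-H9 forms and O9-H9 breaks. The path drawn as `N#C[C:2]#[CH:7].C[S:5][OH:9]>>C[S@@:5](/[CH:7]=[CH:2]/C#N)=[O:9]` swaps the two carbons: C7-S5 forms, C2-H9 forms and O9-H9 breaks. Each path makes two new bonds and breaks one, in a single step.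

The products differ in which carbon bears the sulfur. In `C=C(C#N)[S@@](C)=O` sulfur and the cyano group share one carbon, and the other carbon is a methylene end. In `C[S@](=O)/C=C/C#N` sulfur and the cyano group stand on different carbons, and each of these carries one hydrogen.

By bond order is meant the Wiberg bond order in the IAO basis, at B3LYP-D3(BJ)/def2-SVP. How far has each bond come at the saddle point of each path, how high is each barrier, and which path shows the lower one?

Start with the path to C2. The optimised structure has 1.50 Å for C7-H9 and 2.39 Å for C2-S5 and 1.12 Å for O9-H9 at the transition state of the sulfur at more substituted carbon path. Among the bonds that form, C7-H9 stands at 33% of its change in bond order, and C2-S5 stands at 44% of its change in bond order. For the bond that breaks, O9-H9 stands at 35% of its change in bond order.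

Now the path to C7. Here the calculation has 1.68 Å for C2-H9 and 2.25 Å for C7-S5 and 1.05 Å for O9-H9 at the transition state of the sulfur at less substituted carbon path. Among the bonds that form, C2-H9 stands at 21% of its change in bond order, and C7-S5 stands at 52% of its change in bond order. For the bond that breaks, O9-H9 stands at 23% of its change in bond order.

How high are the two barriers? Energies are given in electronic energy at ωB97M-V/def2-TZVP//B3LYP-D3(BJ)/def2-SVP in the gas phase and a barrier is counted from the separated molecules, unless something else is named. Going from the sulfur at less substituted carbon path to the sulfur at more substituted carbon path raises the barrier in electronic energy above the separated molecules at ωB97M-V/def2-TZVP//B3LYP-D3(BJ)/def2-SVP in the gas phase by 2.5 kcal/mol, from 8.6 kcal/mol to 11.1 kcal/mol. On these computed barriers, the sulfur at less substituted carbon path is favoured over the sulfur at more substituted carbon path, of the paths computed.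

And the two products? The reaction energy in electronic energy between the separate, relaxed molecules of the two sides at ωB97M-V/def2-TZVP//B3LYP-D3(BJ)/def2-SVP in the gas phase on the sulfur at less substituted carbon path, -33.7 kcal/mol, and that on the sulfur at more substituted carbon path, -33.4 kcal/mol, are about the same.

Where on the way from reactants to products do the two saddle points stand? In the calculation, the transition state is early in both paths.

What of the timing of the bonds within each path? At the transition state of the sulfur at more substituted carbon path, O9-H9 and C7-H9 are about equally far along. O9-H9 and C2-H9 are about equally far along at the transition state of the sulfur at less substituted carbon path. In the same structure, at the transition state of the sulfur at less substituted carbon path, C2-H9 is less advanced than C7-S5, and at the transition state of the sulfur at less substituted carbon path, O9-H9 is less advanced than C7-S5.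

One bond is common to both paths, and it can be set side by side directly. Where does O9-H9 stand in each of the two saddle points? In length, O9-H9 at the transition state of the sulfur at less substituted carbon path, 1.05 Å, is shorter than that bond at the transition state of the sulfur at more substituted carbon path, 1.12 Å. In bond order, the share of its change in bond order that O9-H9 has made at the transition state of the sulfur at less substituted carbon path, 23%, is smaller than that at the transition state of the sulfur at more substituted carbon path, 35%.

Does the share of change at O9-H9 go along with the barrier here?

In this pair the lower barrier in electronic energy above the separated molecules at ωB97M-V/def2-TZVP//B3LYP-D3(BJ)/def2-SVP in the gas phase goes with the smaller share of its change in bond order that O9-H9 has made at the transition state.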